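Which bonds change in the step `c1coc([CH:8]=[CH2:4])c1.C[C:7](=[O:10])[O:9][OH:2]>>c1coc([C@@H:8]2[CH2:4][O:2]2)c1.C[C:7]([OH:10])=[O:9]`, and how high is its barrier?

C4-O2, C8-O2 and H2-O10 have to form. O2-H2 and O2-O9 have to break. The starting materials are vinylfuran `[CH2:4]=[CH:8]c1ccco1` and peracetic acid `C[C:7](=[O:10])[O:9][OH:2]`. In the vinylfuran, C8 is the vinyl carbon joined to the furan ring, C4 is the terminal methylene carbon, and the two share a double bond. In the peracid, the chain runs from C7 through O9 and O2 to H2: C7 is the carbonyl carbon, O10 is its doubly bonded oxygen, O9 is the peroxide oxygen on C7, and O2 is the terminal peroxide oxygen that carries H2.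

Take O2 next. It parts from O9 and ends up bonded to both C4 and C8, so a three-membered ring of C4, C8 and O2 closes on the former vinyl group. C4-C8 drops to a single bond. The product `c1coc([C@@H:8]2[CH2:4][O:2]2)c1` is this epoxide, and no bond of the furan ring changes. C8 is a stereocentre as drawn, bearing hydrogen, the furan ring, C4 and O2.

Now take H2. It ends up on O10, the carbonyl oxygen of its own molecule. C7-O10 drops to a single bond. O9-C7 rises to a double bond. O10 is the hydroxyl oxygen of acetic acid `C[C:7](=[O:9])[OH:10]`, and O9 is its carbonyl oxygen. Both partners are neutral as drawn, and so are both products. That leaves the height of the barrier.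

No structure was relaxed in a solvent: each number there rests on single points at the gas-phase geometries and is set against the gas phase; energies are electronic, at B3LYP-D3(BJ)/def2-SVP, the barrier counted from the complex of the two partners; 0.5 kcal/mol or less counts as about the same.

The calculation gives this step a barrier of 18.9 kcal/mol in the gas phase.

The conductor-like model lowers the barrier by 3.4 kcal/mol in acetonitrile and lowers it by 1.8 kcal/mol in toluene.

SMD lowers the barrier by 2.5 kcal/mol in acetonitrile and lowers it by 1.5 kcal/mol in toluene.

The two continuum models part most for acetonitrile: SMD gives a barrier 0.9 kcal/mol higher than the conductor-like model.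

Charges are IAO charges.

The named atoms are C4 and C8 of the vinyl group and C7, O9, O2, O10 and H2 of the peracid; at them C4-O2 forms, C8-O2 forms, H2-O10 forms, O2-H2 breaks, O2-O9 breaks, C4-C8 drops to a single bond, C7-O10 drops to a single bond, and O9-C7 rises to a double bond.

Signs aside, the named atoms bear about as much charge at the transition state as at the reactant end of the path.

Take 100 steps computed alike whose named atoms bear about as much charge, signs aside, at the transition state: acetonitrile in the conductor-like model lowers the barrier in 51 of them, leaves it about the same in 33 and raises it in 16; this step is among the 51 with the lower barrier; in SMD acetonitrile lowers this step's barrier.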